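`C[C@H:4]1[O:6]C[C:3]1=O`

A methyl group and a hydrogen, H4, sit on C4 in `C[C@H:4]1[O:6]C[C:3]1=O>>C[C-:4]=[O+:6]C[CH:3]=O`, and the neighbours of C4 in the ring are O6 and the carbonyl carbon C3. The steps classed with this one are steps that start from one molecule, taken from two public data sets and computed anew; they share one pattern of bonds with it: a carbon-hydrogen bond forms, a carbon-carbon bond breaks, a carbon-hydrogen bond breaks and a carbon-oxygen single bond becomes a double bond. Of a structure only the changing bonds, and which of them have an atom in common, decide on membership; 10 non-hydrogen atoms is the largest member's size.

What is the reactant? `C[C@H:4]1[O:6]C[C:3]1=O` is a cyclic ketone with a four-membered ring of C4, O6, a methylene carbon and C3. C3 bears the ketone oxygen and no hydrogen, and C4 is the stereocentre of the molecule.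

Which bonds change, and between which atoms? C4-H4 breaks and C3-H4 forms. C4-C3 breaks too, and with it the ring opens. C4-O6 rises to a double bond.

What do the reacting atoms form at the saddle point? C3, C4 and H4 form a ring of three atoms there, and O6 lies outside it.

What is new in the product? `C[C-:4]=[O+:6]C[CH:3]=O` is an open chain. C4 bears the methyl group and a formal negative charge, O6 bears a formal positive charge, and C3 bears the former H4 as the carbon of an aldehyde group.

In this class one molecule passes through the saddle point; level, geometries and harmonic frequencies: B3LYP-D3(BJ)/def2-SVP, gas phase; both barriers count from the minimum at the reactant end of the path. A barrier with zero-point energy is the electronic barrier plus the change in the energy that vibrations retain at absolute zero. This step's barrier goes from 58.4 kcal/mol in electronic energy to 56.1 kcal/mol with zero-point energy: by -2.3 kcal/mol. Over 199 counted steps of the class: a median correction of -4.3 kcal/mol, -5.3 kcal/mol to -3.2 kcal/mol for four in five; this step's correction lies over that range. To estimate a further step of this class, take 4.3 kcal/mol off its electronic barrier and expect to be within 1.1 kcal/mol, as for at least four in five counted steps. Applied here the rule yields 54.1 kcal/mol, the calculation 56.1 kcal/mol; that leaves 2.0 kcal/mol, which is outside the margin.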